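Notes to self on the hydroxypyrrole closure pair. Start with what the drawings show. The methyl member is `C[c:7]1[cH:5][c:1](O)[nH][cH:9]1` and the amino member is `N[c:7]1[cH:5][c:1](O)[nH][cH:9]1`. In each ring C1 bears the hydroxyl group and sits next to the ring nitrogen. C9 is the other carbon next to that nitrogen and carries only a hydrogen. The group that varies sits on C7, which is bonded to C9 and to C5. C7 itself takes on no new bond; it is the direct neighbour of one end of the new bond. The bond C1-C9 forms across the nitrogen, which gives a three-membered ring of C1, nitrogen and C9 fused to a four-membered carbon ring, as in `CC1=C[C@@]2(O)N[C@@H]12` and `NC1=C[C@]2(O)N[C@H]12`.

What would one guess from the structures alone? The forecaster reasoned that the transition state should carry separated charge. The forecaster pictured C1 as the positive end of the new bond, and it reasoned that the hydroxyl group and the nitrogen would support that charge. The forecaster argued that a donor on C7 would push electron density onto C9, and it thought that amino would do this more strongly than methyl. The amino member was therefore expected to have the easier closure, with a gap between the two that the forecaster put into a figure.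

Conventions for everything below: energies are given in electronic energy at ωB97M-V/def2-TZVP//B3LYP-D3(BJ)/def2-SVP in the gas phase, unless something else is named, and a barrier is counted from the minimum at the reactant end of the path. On the order of the two barriers: the blind forecast that the amino member would have the lower barrier holds: the barrier in electronic energy above the minimum at the reactant end of the path at ωB97M-V/def2-TZVP//B3LYP-D3(BJ)/def2-SVP in the gas phase for the amino member, 81.0 kcal/mol, is lower than that for the methyl member, 92.9 kcal/mol. Taken from one member to the other, the calculation gives that the barrier in electronic energy above the minimum at the reactant end of the path at ωB97M-V/def2-TZVP//B3LYP-D3(BJ)/def2-SVP in the gas phase of the amino member lies 11.9 kcal/mol below that of the methyl member. On the size of that gap: the blind forecast of 4.0 kcal/mol for the gap by which the amino member would lie below the other, both barriers taken in electronic energy above the minimum at the reactant end of the path at ωB97M-V/def2-TZVP//B3LYP-D3(BJ)/def2-SVP in the gas phase, came out 7.9 kcal/mol too small.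

Now the two transition states side by side. For the charges, charges are IAO charges and bond orders are Wiberg bond orders in the IAO basis, at B3LYP-D3(BJ)/def2-SVP. As for the position along the path, the transition state is central in both members. The varied group stands next to C9. That atom comes up for inspection now, and the calculation finds that the charge on C9 at the transition state of the amino member, -0.31 e, is more negative than that at the transition state of the methyl member, -0.25 e. At the other end of the new bond the calculation puts 0.44 e on C1 at the transition state of the methyl member and 0.42 e on C1 at the transition state of the amino member. Where the step ends is the remaining item, and here the calculation gives that the reaction energy in electronic energy between the minima at the two ends of the path at ωB97M-V/def2-TZVP//B3LYP-D3(BJ)/def2-SVP in the gas phase for the methyl member, 71.1 kcal/mol, is higher than that for the amino member, 64.4 kcal/mol.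

Which charge at the transition state goes with the barrier in this pair?

In this pair the lower barrier in electronic energy above the minimum at the reactant end of the path at ωB97M-V/def2-TZVP//B3LYP-D3(BJ)/def2-SVP in the gas phase goes with the more negative charge on C9 at the transition state.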